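`C[C:10]1=[C:9](C=O)[C@@:11]2(C(F)(F)F)[C:1](=O)[O:4][C@@H:8]1[CH:5]=[CH:6]2`

C11-C1 and C8-O4 are the two bonds to be broken in `C[C:10]1=[C:9](C=O)[C@@:11]2(C(F)(F)F)[C:1](=O)[O:4][C@@H:8]1[CH:5]=[CH:6]2>>O=[C:1]=[O:4].C[c:10]1[cH:8][cH:5][cH:6][c:11](C(F)(F)F)[c:9]1C=O`, and no new pair of atoms is joined: what does this do to the atoms around them?

As drawn, from left to right, this step is a retro-Diels-Alder loss of carbon dioxide from the bicyclic adduct of a 2-pyrone and an alkyne.

The reactant `C[C:10]1=[C:9](C=O)[C@:11]2(C(F)(F)F)[CH:6]=[CH:5][C@H:8]1[O:4][C:1]2=O` is a bicycle with two bridgehead carbons, C11 and C8, linked by three bridges of two atoms each. One bridge is the lactone unit: C1 is bonded to C11 and carries a carbonyl oxygen, and O4 is bonded to C8. Another is the double bond C9-C10, where C9, bonded to C11, bears a formyl group and C10, bonded to C8, bears a methyl group. The remaining bridge is the double bond C6-C5, with one hydrogen on each carbon; C6 is bonded to C11 and C5 to C8. The bridgehead C11 bears a trifluoromethyl group, and the bridgehead C8 bears one hydrogen. Breaking both bonds releases C1 and O4 as one molecule, `O=[C:1]=[O:4]`, in which O4-C1 rises to a double bond. What is new in the other product, `C[c:10]1[cH:8][cH:5][cH:6][c:11](C(F)(F)F)[c:9]1C=O`, is its benzene ring, made of C11, C9, C10, C8, C5 and C6: C11 now bears the trifluoromethyl group as a ring member, and C8 keeps only its hydrogen beyond its two ring neighbours.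

In this class one molecule passes through the saddle point; level, geometries and harmonic frequencies: B3LYP-D3(BJ)/def2-SVP, gas phase; both barriers count from the reactant at its lowest located minimum. The energy that vibrations keep at absolute zero, the zero-point energy, differs between starting point and saddle point: that difference is added to the electronic barrier. For this step the calculation gives 17.2 kcal/mol in electronic energy and 15.5 kcal/mol with zero-point energy: its correction is -1.7 kcal/mol. Four in five of 356 counted steps of the class show a correction from -1.9 kcal/mol to -1.5 kcal/mol, median -1.7 kcal/mol; this step's correction lies inside that range. With only the electronic barrier of a further step in hand: take off 1.7 kcal/mol, keep 0.2 kcal/mol as margin; at least four of five counted steps lay inside. For this step the median correction gives 15.5 kcal/mol, the computed barrier 15.5 kcal/mol: a gap of 0.0 kcal/mol, inside the margin.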